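Student: In this step, what sits at the reacting atoms, and which bonds change between the two sides?

Tutor: Start with the drawing, and take the groups on and next to the reacting atoms as you read it: `O=C[C@]1(c2ccccc2)C[C@@H:3]2[C:6](=O)[O:2][C@H:4]1[CH:5]=[CH:7]2>>O=[C:6]=[O:2].O=C[C@]1(c2ccccc2)C[CH:3]=[CH:7][CH:5]=[CH:4]1`. The step drawn here, read from left to right, is a retro-Diels-Alder loss of carbon dioxide from the bicyclic adduct of a 2-pyrone and an alkene.

The left side is one molecule, `O=C[C@]1(c2ccccc2)C[C@H:3]2[CH:7]=[CH:5][C@@H:4]1[O:2][C:6]2=O`. Its carbon skeleton is a six-membered ring. Across that ring runs an ester bridge: C6 is the carbonyl carbon, with its own doubly bonded oxygen, and O2 is the bridge oxygen joined to it. The bridge ends at C3 and C4. C3 carries one hydrogen and is bonded to C6, to the alkene carbon C7 and to a methylene group. C4 carries one hydrogen and is bonded to O2, to the alkene carbon C5 and to a ring carbon that bears both a formyl group and a phenyl group. That substituted carbon and the methylene group are bonded to each other. C5 and C7 share the double bond of the adduct, and each carries one hydrogen.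

The right side holds two separate molecules. One is carbon dioxide, `O=[C:6]=[O:2]`, built from C6, O2 and the carbonyl oxygen of the bridge. The other is the cyclohexadiene `O=C[C@]1(c2ccccc2)C[CH:3]=[CH:7][CH:5]=[CH:4]1`, whose ring holds C3, C7, C5 and C4 in that sequence.

Two bonds break: C3-C6 and C4-O2. O2-C6 rises to a double bond, C3-C7 rises to a double bond, C5-C4 rises to a double bond, and C7-C5 drops to a single bond.

The geometries come from B3LYP-D3(BJ)/def2-SVP and stay the same at both levels; by reaction energy is meant the difference between the separate, relaxed molecules of the two sides; all energies are electronic energies in the gas phase. The reaction energy of this step is -10.9 kcal/mol at B3LYP/def2-SVP, -4.5 kcal/mol at B3LYP-D3(BJ)/def2-SVP, a shift of +6.4 kcal/mol. In this class, with 384 steps counted, the shift has its median at +6.2 kcal/mol; +5.5 kcal/mol to +7.2 kcal/mol holds eight of ten; this step, one of those counted, lies inside that span. With a further step of this class in hand, the estimate of the reaction energy at B3LYP-D3(BJ)/def2-SVP is the value at B3LYP/def2-SVP plus 6.2 kcal/mol, usually to within 1.0 kcal/mol (how far that span reaches from its median); what the margin covers is the shift's spread among the counted steps, not the error of either level. Worked on this step, -10.9 kcal/mol plus 6.2 kcal/mol makes -4.7 kcal/mol; the value computed at B3LYP-D3(BJ)/def2-SVP is -4.5 kcal/mol; the difference, 0.2 kcal/mol, is inside the margin.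

How often such an estimate holds was counted on some computed cases of the class; for further cases it may hold less often.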